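Start with what the forecaster could see, and what it could not. It had the structures in front of it, along with the bonds that change, the level and the medium. It had no number of the calculation, and neither do you at this point. Here is the reaction: `CC[C:5](/[CH:2]=[N:3]/C(C)(C)C)=[N+:4]=[N-:9]>>CC[c:5]1[cH:2][n:3](C(C)(C)C)[n:9][n:4]1`. The step drawn here, read from left to right, is a ring closure of an alpha-diazoimine to a 1,2,3-triazole.

What can you read off the drawing? On the left, C5 carries the ethyl group and the diazo nitrogens N4 and N9. C5 is joined to C2, C2 is double-bonded to N3, and N3 carries the tert-butyl group. The product on the right is a ring of five atoms. The one bond that forms is N3-N9, and no bond breaks.

How would you reason from there? The forecaster reasoned that everything beyond the new bond would be a redistribution of the pi electrons along the chain from N9 to N3. It expected a strongly downhill step because no bond would break and the new ring would bring extra stabilisation. The forecaster pictured a soft closure of the lone pair of N3 onto N9. It thought the ethyl group would neither help nor hurt much. It judged that the tert-butyl group would cost only a small conformational price. The barrier should then amount to the energy needed to bring the chain into a closed-up conformation and, the forecaster mistakenly supposed, begin pyramidalizing N3, which in fact ends up planar in the aromatic triazole. The forecaster concluded that the saddle point should look more like the open chain than the closed ring. It expected an early transition state, and it expected the forming bond to be still long there.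

Now to the calculation. Unless something else is named, barriers are counted from the reactant at its lowest located minimum and given in electronic energy, in the gas phase, at ωB97M-V/def2-TZVP//B3LYP-D3(BJ)/def2-SVP. What does the climb come to? The calculation gives a 9.7 kcal/mol barrier in electronic energy above the reactant at its lowest located minimum at ωB97M-V/def2-TZVP//B3LYP-D3(BJ)/def2-SVP in the gas phase. The blind forecast of 14.0 kcal/mol for the barrier in electronic energy above the reactant at its lowest located minimum at ωB97M-V/def2-TZVP//B3LYP-D3(BJ)/def2-SVP in the gas phase was 4.3 kcal/mol too high. For the step as a whole, you get a -29.2 kcal/mol reaction energy in electronic energy between the reactant and the product, each at its lowest located minimum at ωB97M-V/def2-TZVP//B3LYP-D3(BJ)/def2-SVP in the gas phase.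

Next, the saddle point itself, which has a single imaginary frequency of 170i cm-1. What separates the two nitrogens there? The optimised structure has N3-N9 at 2.33 Å at the transition state. The forecast of 2.05 Å for N3-N9 was 0.28 Å too short. For comparison, the closed ring has N3-N9 at 1.34 Å at the product end of the path.

The bond orders are of Wiberg's kind, in the IAO basis and the charges are IAO charges, at B3LYP-D3(BJ)/def2-SVP. What do the two nitrogens of the new bond carry? On the imine side you have N3 with a charge of -0.32 e at the reactant end of the path and N3 with a charge of -0.28 e at the transition state. The diazo side shows N9 with a charge of -0.10 e at the reactant end of the path and N9 with a charge of -0.07 e at the transition state.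

And how far has the new bond come? The computed structure shows N3-N9 with a bond order of 0.29, and N3-N9 has covered 18% of the way to its product bond order. Along the chain you find C2-C5 with a bond order of 1.16, N3-C2 with a bond order of 1.75 and N4-N9 with a bond order of 2.21.

Where on the path, then, does this saddle point stand? The blind forecast that the transition state would be early holds: this is an early transition state.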